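In `C[CH:5]([O:7]N)[CH2:2][OH:3]>>C[CH:5]([OH:3])[CH2:2][O:7]N`, C5-O3 forms, C2-O7 forms, C5-O7 breaks and C2-O3 breaks. Two carbon-oxygen bonds form and two carbon-oxygen bonds break: this pattern the step shares with the other members of its class, steps that start from one molecule, all from two public data sets, all recomputed alike. For the class it counts which bonds change and which of them share an atom, nothing else in the molecule; no member has more than 9 non-hydrogen atoms. The reactant, `C[CH:5]([CH2:2][OH:3])[O:7]N`, is an open chain of three carbons that carries two oxygen groups on neighbouring carbons. C5 is a secondary carbon: it bears a methyl group, one hydrogen and O7, and it is bonded to the methylene carbon C2. O7 is bonded to the nitrogen of a terminal amino group, and the two atoms make up an aminooxy group on C5. C2 has two hydrogens and bears O3, the oxygen of a hydroxyl group. Neither the reactant nor the product carries a formal charge. The two oxygens exchange their carbons, and the product is an isomer of the reactant. In the product, `C[CH:5]([OH:3])[CH2:2][O:7]N`, C5 is a secondary alcohol carbon that bears the hydroxyl oxygen O3, and the methylene carbon C2 bears the aminooxy oxygen O7. At the saddle point, the reacting atoms C5, O7, C2 and O3 form a ring of four atoms. Barriers from the minimum at the reactant end of the path, in electronic energy, in the gas phase, on geometries optimised at B3LYP-D3(BJ)/def2-SVP. From B3LYP-D3(BJ)/def2-SVP to ωB97M-V/def2-TZVP this step's barrier goes from 82.9 kcal/mol to 85.5 kcal/mol: by +2.6 kcal/mol. Over 127 steps of the class, computed alike, that change has a median of +3.4 kcal/mol; its middle eight tenths run from +0.9 kcal/mol to +5.3 kcal/mol: this step lies inside that span. For a next step of this class computed alike, add the class's median to its barrier at B3LYP-D3(BJ)/def2-SVP and allow 2.5 kcal/mol either way for the barrier at ωB97M-V/def2-TZVP: the sum lay that near in eight of ten or more of the steps counted. Left as it stands, this step's 82.9 kcal/mol at B3LYP-D3(BJ)/def2-SVP lies 2.6 kcal/mol from its barrier at ωB97M-V/def2-TZVP; with the median added the sum reads 86.3 kcal/mol and misses by 0.8 kcal/mol: within the allowance. The 127 steps counted include this step.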